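`Cl[C:3]#[N+:2][O-:7].c1coc([CH:8]=[S:5])n1`

The bonds we have to make are C3-S5 and O7-C8, and we read them off the step on the board, `Cl[C:3]#[N+:2][O-:7].c1coc([CH:8]=[S:5])n1>>Cl[C:3]1=[N:2][O:7][C@@H:8](c2ncco2)[S:5]1`. On the left C3-N2 is drawn triple, on the right double; S5-C8 is drawn double on the left and single on the right. The step drawn here, read from left to right, is a 1,3-dipolar cycloaddition of a nitrile oxide to a thiocarbonyl group. Partner A is `[O-:7][N+:2]#[C:3]Cl`, which bears N2, C3 and O7, and partner B is `[S:5]=[CH:8]c1ncco1`, which bears S5 and C8.

Let us stay with the drawing for a moment and see what sits on the reacting atoms. C3 carries a chlorine and keeps it. N2 bears a formal plus charge and O7 a formal minus charge, and in the product both formal charges are gone. C8 carries one hydrogen and a five-membered ring holding one oxygen and one nitrogen, attached through the carbon between those two ring atoms. In the product C8 has four different groups: hydrogen, O7, S5 and that ring. The product also holds a new five-membered ring, made up of C3, N2, O7, C8 and S5.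

That leaves some questions for the board. Does the path stop at an intermediate on the way? Where between the two ends does the saddle point lie? Which partner gives electrons to which?

Take the path itself. In the calculation the path runs in one stage, with a single imaginary frequency of 211i cm-1 at the saddle point. How long are the two forming bonds there? The optimised structure has C3-S5 at 2.48 Å and O7-C8 at 2.57 Å at the transition state. For comparison, the product has a C3-S5 distance of 1.77 Å at the product end of the path and an O7-C8 distance of 1.44 Å. What does the imaginary mode stretch? C3-S5 makes up 67% of the stretching of the two forming bonds in the imaginary mode, and O7-C8 makes up 33% of the stretching of the two forming bonds in the imaginary mode.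

Now the bonding itself. The charges are IAO charges and the bond orders are of Wiberg's kind, in the IAO basis, at B3LYP-D3(BJ)/def2-SVP. The saddle point has C3-S5 with a bond order of 0.24 at the transition state and O7-C8 with a bond order of 0.13. The bonds inside the two partners stand at C3-N2 with a bond order of 2.10, S5-C8 with a bond order of 1.64 and O7-N2 with a bond order of 1.43. C3-S5 has covered 22% of the way to its product bond order, and O7-C8 has covered 14% of the way to its product bond order. The two forming bonds have made 18% of their change in bond order on average, and this is an early transition state. Along the path O7-C8 lags behind C3-S5.

Which way do the electrons go? Two orbital gaps bear on that question: the gap from the HOMO of partner A to the LUMO of partner B at B3LYP-D3(BJ)/def2-SVP, 4.2 eV, is smaller than the gap from the HOMO of partner B to the LUMO of partner A at B3LYP-D3(BJ)/def2-SVP, 5.5 eV. Across the saddle point the calculation places a net charge of 0.01 e on partner A at the transition state and a net charge of -0.01 e on partner B at the transition state.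

Only now do we turn to energies. The level is B3LYP-D3(BJ)/def2-TZVP//B3LYP-D3(BJ)/def2-SVP in the gas phase and the energies are given in electronic energy, unless something else is named; a barrier is counted from the separated molecules. Where does the saddle point lie? For this step the calculation gives a -0.8 kcal/mol barrier in electronic energy above the separated molecules at B3LYP-D3(BJ)/def2-TZVP//B3LYP-D3(BJ)/def2-SVP in the gas phase. The same saddle point has a 3.6 kcal/mol barrier in electronic energy above the complex of the two partners at B3LYP-D3(BJ)/def2-TZVP//B3LYP-D3(BJ)/def2-SVP in the gas phase. The minus sign means that the saddle point lies below the separated molecules, which first bind to a complex 4.4 kcal/mol below them. And where does the step end? It ends with a -41.7 kcal/mol reaction energy in electronic energy between the separate, relaxed molecules of the two sides at B3LYP-D3(BJ)/def2-TZVP//B3LYP-D3(BJ)/def2-SVP in the gas phase. B3LYP-D3(BJ)/def2-TZVP puts this step's reaction energy too high: on the same geometries ωB97M-V/def2-TZVP gives -53.3 kcal/mol.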